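Bonds to make and break across `CCOC(=O)C[N+:8]([B-:2](F)(F)[CH2:6][CH:3]=[CH2:5])=[CH2:1]>>CCOC(=O)C[N:8]([B:2](F)F)[CH2:1][CH2:5][CH:3]=[CH2:6]`: C5-C1 has to form and C6-B2 has to break. As drawn, from left to right, this step is a transfer of the allyl group from boron to the imine carbon within the adduct of an allylborane with an imine, over a ring of six, giving an aminoborane. In the reactant, N8 carries a formal plus charge and B2 a formal minus charge, and these two atoms are bonded to each other. N8 also holds a double bond to the methylene carbon C1 and a methylene group that leads on to the ethyl ester group. B2 bears two fluorines and the allyl group, attached through its methylene carbon C6. C6 is joined to C3, and C3 is double-bonded to the terminal methylene carbon C5. Beside the two bonds named at the start, N8-C1 drops to a single bond, C5-C3 drops to a single bond, and C3-C6 rises to a double bond. New in the product is a four-carbon chain on N8, running through C1, C5 and C3 to the terminal methylene carbon C6. B2 is left with two fluorines and N8, and neither B2 nor N8 has a formal charge. Geometries from B3LYP-D3(BJ)/def2-SVP; on them electronic energies in the gas phase, barriers from the reactant at its lowest located minimum. This step's barrier reads 4.5 kcal/mol at B3LYP-D3(BJ)/def2-SVP and 7.4 kcal/mol at ωB97M-V/def2-TZVP, a move by +2.9 kcal/mol. Eight of ten of the 192 steps of its class computed alike show a move between +2.8 kcal/mol and +4.7 kcal/mol, with a median of +3.8 kcal/mol: this step lies inside that span. What carries over to a next step computed alike is the barrier at B3LYP-D3(BJ)/def2-SVP plus the class's median, with an allowance of 1.0 kcal/mol, as an estimate of the barrier at ωB97M-V/def2-TZVP: for eight of ten or more of the counted steps the allowance was enough. With no median added, this step's two barriers, 4.5 kcal/mol and 7.4 kcal/mol, are 2.9 kcal/mol apart; counting the median in, the sum is 8.3 kcal/mol, the distance 0.9 kcal/mol: within the allowance. This step is one of the 192 steps counted.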